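A: On both sides of the step the dihydrobenzofuran frame keeps its methoxy groups and its isopropenyl group, and the metal keeps its ring ligand and its chelating diamine.

B: Then show me what does change.

A: Here an aryl methyl ketone meets a ruthenium hydride complex: `C=C(C)[C@H]1Cc2c(OC)c(OC)c(OC)c([C:6](C)=[O:2])c2O1.[RuH:4]<-1<-2<-3<-4<-56(<-[NH2:5]CC[N]6S(=O)(C)=O)<-[cH]6[cH]5[cH]1[cH]2[cH]3[cH]46>>C=C(C)[C@H]1Cc2c(OC)c(OC)c(OC)c([C@@H:6](C)[OH:2])c2O1.[Ru:4]<-1<-2<-3<-4<-56(<-[cH]7[cH]5[cH]4[cH]3[cH]2[cH]71)[N](S(=O)(C)=O)CC[NH:5]6`. Energies and structures rest on a neural network potential, OrbMol v2.

B: What sits on the metal?

A: The ligands on Ru4 at the start include benzene and a mesylated ethylenediamine. Ru4 also holds the hydride H4, and the amine nitrogen N5, bonded to Ru4, carries H5. The other nitrogen of the chelate is bonded to Ru4 as well.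

B: And the partner?

A: An acetyl group sits on the aromatic ring, on the carbon beside the one that bears the ring oxygen of the frame. Its carbon C6 is doubly bonded to the oxygen O2 and carries a methyl group.

B: Which atoms move?

A: As drawn, C6-H4 and O2-H5 form, and Ru4-H4 and N5-H5 break. As drawn, the step is a transfer of two hydrogens, one from ruthenium and one from nitrogen, to a carbonyl group. The ketone ends as a secondary alcohol with a stereocentre at C6, and both nitrogens stay on Ru4.

B: The drawing leaves some things open. Do the partners drift apart?

A: The two molecules lie together as one complex at the start and at the end.

B: How do they lie against each other?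

A: In the arrangement computed, the aromatic ring on C6 points away from the ring ligand of Ru4.

B: Do the hydrogens travel together, or does an intermediate come between?

A: The path runs through to the alcohol, and it is less sure that no ion pair, with the hydride alone moved, lies on the way behind a saddle point of its own.

B: Does this cover the whole cycle?

A: This is a single step of the cycle, from a complex taken as already formed.

B: Now the shape. What do we have for the two ends?

A: No bond lengths are given for the start and the end, as too few were checked.

B: And between them?

A: At the transition state C6-H4 measures 1.24 Å, and Ru4-H4 comes to 1.84 Å at the saddle. O2-H5 is 1.28 Å at the saddle, and at the saddle point N5-H5 comes to 1.20 Å.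

B: What stage has the transfer reached there?

A: At the saddle point the hydride lies nearer to carbon than to the metal but still bridges both, and the proton is on the move.

B: How do the angles and the remaining bonds look?

A: At the saddle point the angle Ru4-H4-C6 comes to 149°, and at the saddle point the angle N5-H5-O2 comes to 164°. O2-C6 comes to 1.32 Å in the transition state, and Ru4-N5 stands at 2.09 Å in the transition state.

B: What about the energies?

A: OrbMol v2 approximates ωB97M-V/def2-TZVPD; a small network trained at this level on like steps corrected its electronic energies. Zero-point energy is not part of the electronic energies, while a hydrogen moves in this step. Counting starts at the starting form, in gas-phase electronic energy. The path crosses a saddle point 23.7 kcal/mol above the start. The barrier is counted from one conformer and arrangement of the partners, and a lower one is not ruled out.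

B: And where does it finish?

A: The step ends 2.9 kcal/mol above its start. The alcohol complex then faces a barrier of 20.8 kcal/mol for the way back.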